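The forecaster saw only the structures, the bonds that change, the level, the medium and what was asked. No number of the calculation reached it. The step as drawn is `C[B:5](c1ccc([N+](=O)[O-])cc1)[CH2:8][C:6]#[N:1]>>C[B:5](c1ccc([N+](=O)[O-])cc1)[N:1]=[C:6]=[CH2:8]`. As drawn, from left to right, this step is a 1,3 shift of boron from carbon to nitrogen in alpha-boryl nitriles.

Read off the drawing, B5 bears a methyl group, an aryl ring with a nitro group para to boron, and the methylene carbon C8. C8 is bonded to C6, and C6 is triply bonded to N1, so the cyano group hangs on the methylene carbon. On the right, B5 stands on N1, C8 is a terminal methylene, and C6 has double bonds to both neighbours. The bond B5-N1 forms and B5-C8 breaks. C8-C6 rises to a double bond, and C6-N1, triple on the left, is drawn as a double bond on the right. Boron has three neighbours on both sides, and its methyl group and aryl ring stay in place in the drawing.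

From these structures the forecaster reasoned that the shift should be concerted. The forecaster pictured B5, C8, C6 and N1 joined in a ring at the transition state, with boron sliding along the frame and with no dissociation. The forecaster thought that the empty p orbital on boron should supply the driving interaction. That orbital should accept density from the nitrogen lone pair as the boron-carbon bond lengthens. The forecaster argued that the nitro group should make boron a stronger acceptor. That should strengthen the incipient contact with N1 and ease the shift. The methylene carbon next to the cyano group should be carbanion-like in the breaking bond, and that polarisation should ease the shift as well. The forecaster judged that a partly broken boron-carbon sigma bond in a ring should still cost energy. The forecaster concluded that B5-C8 should be stretched beyond its normal length and that B5-N1 should be already fairly short. The forecaster expected a barrier set by this balance of costs and aids. The forecaster also expected a central transition state.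

The calculation locates a transition state with a single imaginary frequency of 267i cm-1. The motion along that mode divides between the two bonds: B5-C8 makes up 80% of the stretching of the two forming and breaking bonds in the imaginary mode, and B5-N1 makes up 20% of the stretching of the two forming and breaking bonds in the imaginary mode.

The breaking bond comes next. Along the path the calculation has B5-C8 at 1.61 Å at the reactant end of the path, then B5-C8 at 2.07 Å at the transition state. The forecast of 2.05 Å for B5-C8 proved 0.02 Å too short, which counts as a hit.

The new bond ends up as B5-N1 at 1.40 Å at the product end of the path, and on the way there stands B5-N1 at 1.69 Å at the transition state. The forecast of 1.85 Å for B5-N1 proved 0.16 Å too long.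

For the bonding, bond orders are Wiberg bond orders in the IAO basis and charges are IAO charges, at B3LYP-D3(BJ)/def2-SVP. The boron bonds show B5-N1 with a bond order of 0.61 at the transition state and B5-C8 with a bond order of 0.43. The cyano side carries C8-C6 with a bond order of 1.39 and C6-N1 with a bond order of 2.19. Three atoms have charges worth setting side by side. The series opens with B5 with a charge of 0.33 e at the reactant end of the path, C8 with a charge of -0.41 e and N1 with a charge of -0.24 e. The calculation then has B5 with a charge of 0.31 e at the transition state, C8 with a charge of -0.36 e and N1 with a charge of -0.25 e.

How far have the two boron bonds come? B5-N1 has covered 47% of the way to its product bond order, and B5-C8 has covered 62% of the way to its product bond order. The two forming and breaking bonds have made 55% of their change in bond order on average. As for the look of this structure, the blind forecast that the transition state would be central holds: this is a central transition state. Along the path the bonds change in one stage.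

Energy is the last matter. Unless the sentence names something else, read every energy as electronic energy at ωB97M-V/def2-TZVP on geometries from B3LYP-D3(BJ)/def2-SVP in the gas phase and every barrier as measured from the minimum at the reactant end of the path. The step as drawn comes to a reaction energy of -1.8 kcal/mol at ωB97M-V/def2-TZVP//B3LYP-D3(BJ)/def2-SVP in the gas phase, in electronic energy, between the minima at the two ends of the path. Two continuum media offer a first view of the climb. At B3LYP-D3(BJ)/def2-SVP, in electronic energy, the SMD (solvation model based on density) continuum model of acetonitrile in place of the gas phase raises the barrier, counted from the reactant at its lowest located minimum, by 2.4 kcal/mol. At B3LYP-D3(BJ)/def2-SVP, in electronic energy, the SMD (solvation model based on density) continuum model of toluene in place of the gas phase moves the barrier, counted from the reactant at its lowest located minimum, by 0.8 kcal/mol: the two values count as about the same. The height of the climb itself remains. Level after level on the same structures (the saddle point and the minima on both sides, from B3LYP-D3(BJ)/def2-SVP), the barrier in electronic energy above the minimum at the reactant end of the path in the gas phase reads 25.4 kcal/mol at B3LYP-D3(BJ)/def2-SVP, 25.7 kcal/mol at B3LYP-D3(BJ)/6-31G(d), 27.0 kcal/mol at B3LYP-D3(BJ)/def2-TZVP, 21.9 kcal/mol at PBE0-D3(BJ)/def2-SVP and 25.0 kcal/mol at ωB97M-V/def2-TZVP. The blind forecast of 26.0 kcal/mol for the barrier in electronic energy above the minimum at the reactant end of the path at ωB97M-V/def2-TZVP//B3LYP-D3(BJ)/def2-SVP in the gas phase proved 1.0 kcal/mol too high, which counts as a hit.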